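`C[C:5](/[CH:7]=[C:2](/c1cccc(C#N)c1)[CH:4]=[CH2:9])=[C:8]=O`

C8-C9 is the one new bond to make here, and no bond breaks as drawn. The other five bonds in the chain each change order instead: C8-C5 drops to a single bond, C5-C7 rises to a double bond, C7-C2 drops to a single bond, C2-C4 rises to a double bond, and C4-C9 drops to a single bond. The whole change can be read on one member: `C[C:5](/[CH:7]=[C:2](/c1cccc(C#N)c1)[CH:4]=[CH2:9])=[C:8]=O>>C[C:5]1=[CH:7][C:2](c2cccc(C#N)c2)=[CH:4][CH2:9][C:8]1=O`. At one end of the open chain sits a ketene, with C8 carrying the oxygen and C5 carrying a methyl group. At the other end sits a vinyl group, with C9 as its methylene end. Once C8 and C9 are joined, the double bonds have each moved one place along the chain, and the ketene carbon has become a ketone carbon. The product, `CC1=CC(c2cccc(C#N)c2)=CCC1=O`, is a six-membered carbon ring.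

All five members make this same change, and they differ at one place only, the aryl group on C2. That atom stands in the middle of the chain, bonded to C7 and C4. It starts with its double bond toward C7 and ends with it toward C4. It is neither end of the new bond: it lies two bonds from C9 and three from C8, and in the product it stands across the ring from C8. C5 bears the methyl group in every member, and C4, C7 and C9 carry only hydrogen.

The group on C2 is 3-cyanophenyl in `C=C/C(=C\C(C)=C=O)c1cccc(C#N)c1`, 4-nitrophenyl in `C=C/C(=C\C(C)=C=O)c1ccc([N+](=O)[O-])cc1`, 2-methoxyphenyl in `C=C/C(=C\C(C)=C=O)c1ccccc1OC`, 3-(trifluoromethyl)phenyl in `C=C/C(=C\C(C)=C=O)c1cccc(C(F)(F)F)c1` and pentafluorophenyl in `C=C/C(=C\C(C)=C=O)c1c(F)c(F)c(F)c(F)c1F`. Sorting them by where the substituents stand on the aryl ring gives three sets. The 2-methoxyphenyl and pentafluorophenyl members have a substituent on a ring carbon right beside the attachment point, and the pentafluorophenyl member has fluorine on both of those carbons and on the remaining three as well. The 3-cyanophenyl and 3-(trifluoromethyl)phenyl members carry their group one carbon beyond that place. The 4-nitrophenyl member carries its group on the ring carbon opposite the attachment point.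

That leaves three plain questions for a chemist planning this ring closure. How high is the climb? How far has the new bond come at the top of it? And how much energy does each member release on reaching the ketone?

Now the energies: barriers are counted from the minimum at the reactant end of the path; unless something else is named they are given in electronic energy, in the gas phase, at ωB97M-V/def2-TZVP//B3LYP-D3(BJ)/def2-SVP. The calculation ranks the five members, in rising order of the barrier in electronic energy above the minimum at the reactant end of the path at ωB97M-V/def2-TZVP//B3LYP-D3(BJ)/def2-SVP in the gas phase: the 2-methoxyphenyl member, 8.9 kcal/mol, and the pentafluorophenyl member, 9.0 kcal/mol, about the same; the 3-(trifluoromethyl)phenyl member, 10.1 kcal/mol, and the 3-cyanophenyl member, 10.1 kcal/mol, and the 4-nitrophenyl member, 10.1 kcal/mol, about the same. Set side by side, the five barriers span a range of 1.2 kcal/mol between the lowest and the highest value of the barrier in electronic energy above the minimum at the reactant end of the path at ωB97M-V/def2-TZVP//B3LYP-D3(BJ)/def2-SVP in the gas phase in the series.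

What does the top of the climb look like? For the progress of the new bond, bond orders are Wiberg bond orders in the IAO basis, at B3LYP-D3(BJ)/def2-SVP. In the calculation, the transition state is early in all five members. Taking one member from each of the three sets, C8-C9 stands at 25% of its change in bond order at the transition state of the 2-methoxyphenyl member; C8-C9 stands at 25% of its change in bond order at the transition state of the 3-cyanophenyl member; C8-C9 stands at 25% of its change in bond order at the transition state of the 4-nitrophenyl member. The distance between the two carbons is the next thing a chemist looks for. The optimised structures show C8-C9 at 2.23 Å at the transition state of the 2-methoxyphenyl member, C8-C9 at 2.23 Å at the transition state of the 3-cyanophenyl member and C8-C9 at 2.23 Å at the transition state of the 4-nitrophenyl member. The remaining two structures show C8-C9 at 2.23 Å at the transition state of the 3-(trifluoromethyl)phenyl member and C8-C9 at 2.24 Å at the transition state of the pentafluorophenyl member.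

Does the height of the barrier go along with what the ring closure releases? Going through the same three sets, the calculation assigns a reaction energy for the 3-cyanophenyl member of -33.2 kcal/mol in electronic energy between the minima at the two ends of the path at ωB97M-V/def2-TZVP//B3LYP-D3(BJ)/def2-SVP in the gas phase. Its partner in that set comes with a reaction energy for the 3-(trifluoromethyl)phenyl member of -33.3 kcal/mol in electronic energy between the minima at the two ends of the path at ωB97M-V/def2-TZVP//B3LYP-D3(BJ)/def2-SVP in the gas phase. The set with one member has a reaction energy for the 4-nitrophenyl member of -33.0 kcal/mol in electronic energy between the minima at the two ends of the path at ωB97M-V/def2-TZVP//B3LYP-D3(BJ)/def2-SVP in the gas phase. Turning to the substituents beside the attachment point, there is a reaction energy for the 2-methoxyphenyl member of -34.3 kcal/mol in electronic energy between the minima at the two ends of the path at ωB97M-V/def2-TZVP//B3LYP-D3(BJ)/def2-SVP in the gas phase. The ring with fluorine on every free carbon closes the list with a reaction energy for the pentafluorophenyl member of -34.0 kcal/mol in electronic energy between the minima at the two ends of the path at ωB97M-V/def2-TZVP//B3LYP-D3(BJ)/def2-SVP in the gas phase.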